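`O=[S:5]1(=O)[CH2:7][CH:2]=[C:1](F)[C@H:9]1c1ccccc1`

What sits on and next to the atoms that react? The ring of the reactant has five atoms. S5 carries two oxygens and is bonded to C7 and C9, the two carbons that flank it. C7 is a plain methylene with two hydrogens. C9 bears one hydrogen and a phenyl group. C7 is joined to C2 and C9 to C1, and C2 and C1 share the one double bond of the ring. C1 carries the fluorine and C2 a hydrogen, so the fluorine stands on the carbon next to C9.

What does the drawn reaction ask of these atoms? The reaction as drawn is `O=[S:5]1(=O)[CH2:7][CH:2]=[C:1](F)[C@H:9]1c1ccccc1>>O=[S:5]=O.F/[C:1]([CH:2]=[CH2:7])=[CH:9]/c1ccccc1`.

As drawn, from left to right, this step is a cheletropic loss of sulfur dioxide from a 3-sulfolene to a diene.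

C7-S5 and C9-S5 break, and S5 leaves with its two oxygens. C7-C2 rises to a double bond, C1-C9 rises to a double bond, and C2-C1 drops to a single bond. The phenyl group stays on C9 and the fluorine on C1, now along a chain of four carbons.

How would such a step run, judged from the structures alone? The forecaster reasoned that no intermediate would lie on the way. It expected one transition state and a path in one stage.

Which bond to sulfur would go first? The forecaster argued that the phenyl group would spread the character developing at C9 into its ring, and that this would make C9-S5 cheaper to stretch. C7 would have no such help, and the fluorine on C1 was thought to single out neither bond. The forecaster concluded that C9-S5 would change before C7-S5.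

How high would the barrier be? The forecaster reasoned that both bonds to sulfur would have to weaken before the conjugation of the diene could repay them. It expected the phenyl group on C9 to take something off that cost.

Where on the path would the transition state stand? The forecaster assumed that the electronic energies of the two ends would lie close together. It concluded that the transition state would be central.

Now the path itself, from the reactant end on. Two conventions come first. Unless something else is named, an energy here is an electronic energy at B3LYP-D3(BJ)/def2-SVP in the gas phase, and a barrier is counted from the minimum at the reactant end of the path. By bond order is meant the Wiberg bond order in the IAO basis, by charge the IAO charge.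

What is there to see at the two bonds to sulfur on the climb? The distances from S5 to its two carbons and the bond orders of these two bonds are the things to watch. At 2% of the stretch of the path in which the bonds change the electronic energy at B3LYP-D3(BJ)/def2-SVP in the gas phase is 4.8 kcal/mol above the minimum at the reactant end of the path, with C7-S5 at 1.86 Å (bond order 0.72), C9-S5 at 1.95 Å (0.63).

What is there to see near the top of the climb? At 51% of that stretch the energy is 18.4 kcal/mol, with C7-S5 at 2.25 Å (bond order 0.39), C9-S5 at 2.42 Å (0.29). At 51% of that stretch the path is not yet at its end: the energy there lies 19.2 kcal/mol above the minimum at the product end of the path. The step has a reaction energy in electronic energy between the minima at the two ends of the path at B3LYP-D3(BJ)/def2-SVP in the gas phase that comes to -0.8 kcal/mol.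

Where does the transition state lie? The transition state comes at 52% of the stretch of the path in which the bonds change. The blind forecast that the transition state would be central holds: judged by how far the bond changes have come, the transition state is central.

How high is the climb? It comes out as a barrier of 18.3 kcal/mol in electronic energy above the minimum at the reactant end of the path at B3LYP-D3(BJ)/def2-SVP in the gas phase. Beside it stands a barrier of 33.5 kcal/mol in electronic energy above the minimum at the reactant end of the path at ωB97M-V/def2-TZVP//B3LYP-D3(BJ)/def2-SVP in the gas phase. As for the height of the climb, the blind forecast of 31.0 kcal/mol for the barrier in electronic energy above the minimum at the reactant end of the path at B3LYP-D3(BJ)/def2-SVP in the gas phase was 12.7 kcal/mol too high.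

Do the two bonds to sulfur change together or one after the other? C9-S5 reaches half of its change at 42% of the stretch of the path in which the bonds change. C7-S5 reaches half of its change at 52% of that stretch. On the sequence, the blind forecast that C9-S5 would change before C7-S5 along the path has the numbers leaning in its favour: they put C9-S5 ahead, though not by enough on every measure for a firm call.

And the path as a whole? The forecast that the path would run in one stage holds: along the path the bonds change in one stage. With the geometries unchanged, a better level, ωB97M-V/def2-TZVP, gives this step a reaction energy of +11.8 kcal/mol. In electronic energy the step is therefore uphill, not downhill.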